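Question: for the fragmentation `C/[CH:5]=[N:3]/[C:9](C)(C)[CH:6](C)C>>C[C-:5]=[N+:3]=[C:9](C)C.C[CH2:6]C`, where along the path does the transition state lie, how far have the changing bonds come there, and how high is the barrier?

Start at the reactant end, with every bond as drawn. The reactant `C/[CH:5]=[N:3]/[C:9](C)(C)[CH:6](C)C` is an imine. C5 carries a methyl group and the hydrogen H5, and it is doubly bonded to N3. N3 is singly bonded to C9, a carbon with two methyl groups of its own and one isopropyl group, whose central carbon is C6. The products are `C[C-:5]=[N+:3]=[C:9](C)C`, in which N3 is drawn with a double bond to each of its carbon neighbours, and propane, `C[CH2:6]C`.

Comparing the two sides gives the bookkeeping. C9-C6 breaks, which frees the isopropyl group. C5-H5 breaks, and C6-H5 forms, so the hydrogen of the imine carbon ends up on the departing carbon. C9-N3 rises to a double bond. C5 is left with a formal negative charge and N3 with a formal positive one.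

Three things are open. Where do the atoms stand, and what has been paid in energy, near the start of the stretch in which the bonds change? Where in that stretch is the transition state? Do the bonds change in one go or in separate stages?

Two conventions are needed for the numbers. On the energies, the level is B3LYP-D3(BJ)/def2-SVP in the gas phase and the energies are given in electronic energy, unless something else is named; a barrier is counted from the minimum at the reactant end of the path. On the bonds, bond orders are Wiberg bond orders in the IAO basis.

The things to look at near the start of the stretch are the carbon-carbon bond to the isopropyl group and the distance from H5 to C6. In the calculation, 2% into the stretch of the path in which the bonds change, the electronic energy at B3LYP-D3(BJ)/def2-SVP in the gas phase stands at 31.0 kcal/mol above the minimum at the reactant end of the path; C6-H5 is 2.16 Å long (bond order 0.01), C5-H5 is 1.10 Å long (0.91), C9-C6 is 2.02 Å long (0.82).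

Next comes the top of the path. As to its place, the transition state comes at 62% of the stretch of the path in which the bonds change. There the hydrogen is the atom to watch, with its two carbon partners C5 and C6, beside the gap that separates C9 from C6. In the optimised path, 62% into the stretch of the path in which the bonds change, the electronic energy at B3LYP-D3(BJ)/def2-SVP in the gas phase stands at 70.2 kcal/mol above the minimum at the reactant end of the path; C6-H5 is 1.42 Å long (bond order 0.44), C5-H5 is 1.37 Å long (0.49), C9-C6 is 2.54 Å long (0.30).

How do the two bonds to H5 compare at this point? By the computed bond orders, at the transition state, C6-H5 and C5-H5 are about equally far along. And the carbon-carbon bond against the old bond to hydrogen? Here C9-C6 is further along than C5-H5 at the transition state.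

On the overall character of the saddle point, judged by how far the bond changes have come, the transition state is central. On the question of stages, along the path the bonds change in one stage.

What remains is the height. The path's own top corresponds to a barrier of 70.2 kcal/mol in electronic energy above the minimum at the reactant end of the path at B3LYP-D3(BJ)/def2-SVP in the gas phase. A single-point energy on the same geometries gives a barrier of 79.3 kcal/mol in electronic energy above the minimum at the reactant end of the path at ωB97M-V/def2-TZVP//B3LYP-D3(BJ)/def2-SVP in the gas phase.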